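Which bonds change in the step `N#Cc1cccc(-[c:3]2[n:7][n:6][n:2](-c3ccccc3)[n:5]2)c1>>N#Cc1cccc([C:3]#[N+:5][N-:2]c2ccccc2)c1.[N:7]#[N:6]`, and how does this step stand within its class?

In the reactant `N#Cc1cccc(-[c:3]2[n:7][n:6][n:2](-c3ccccc3)[n:5]2)c1`, C3, the one carbon of the ring, carries a benzene ring that bears a cyano group meta to the point of attachment. N2 carries an unsubstituted phenyl group. N5, N6 and N7 carry no substituent. As drawn, from left to right, this step is a loss of dinitrogen from a 2-substituted tetrazole to a nitrile imine.

The tetrazole ring of the reactant has five members, four of them nitrogen. Going round it, C3 is bonded to N7, N7 to N6, N6 to N2, N2 to N5, and N5 to C3. Two bonds of that ring break: C3-N7 and N2-N6. C3-N7 joins the carbon to one end of the pair N7 and N6, and N2-N6 joins the phenyl-bearing nitrogen to the other end. No new bond joins two atoms that were apart in the reactant. N7 and N6 make up the product `[N:7]#[N:6]`, dinitrogen, in which N6-N7 is drawn as a triple bond. In the other product, the nitrile imine `N#Cc1cccc([C:3]#[N+:5][N-:2]c2ccccc2)c1`, C3, N5 and N2 make an open chain: C3-N5 is drawn as a triple bond, N5 bears a formal positive charge and N2 a formal negative charge. These two charges cancel, and both sides of the step are neutral overall.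

The comparison is of electronic energies in the gas phase; by reaction energy is meant the difference between the separate, relaxed molecules of the two sides; only the level of the energy changes: the geometries are those of B3LYP-D3(BJ)/def2-SVP. The reaction energy of this step is 22.9 kcal/mol at B3LYP-D3(BJ)/def2-SVP, 15.7 kcal/mol at B3LYP-D3(BJ)/def2-TZVP; that is a shift of -7.2 kcal/mol. Among the 274 steps counted for this class, the shift has its median at -7.1 kcal/mol; -7.6 kcal/mol to -6.4 kcal/mol holds eight of ten; this step is among those counted and lies inside that span. For a further step of this class, the reaction energy at B3LYP-D3(BJ)/def2-TZVP is estimated as the one at B3LYP-D3(BJ)/def2-SVP less 7.1 kcal/mol, with a margin of 0.7 kcal/mol, as far as that span reaches from the median; the margin is on the shift between the two levels alone, not on how accurate either level is. On this step: 22.9 kcal/mol less 7.1 kcal/mol gives 15.8 kcal/mol; at B3LYP-D3(BJ)/def2-TZVP the calculation gives 15.7 kcal/mol; the difference, 0.1 kcal/mol, is inside the margin.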